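Each reacting atom can be placed in the drawn structures by its neighbours. In `C/[N+:2]([O-:6])=[N:9]/C(F)(F)F`, N2 carries a methyl group and the oxygen O6, while N9 carries the trifluoromethyl group. In `CO[C:8]#[CH:1]`, the methoxy group stands on C8, and C1 is the terminal carbon with its hydrogen. Two bonds form, N9-C1 and O6-C8, and the reacting atoms make a ring of five atoms at the transition state. N9-N2 drops to a single bond and C1-C8 to a double bond in the product `COC1=CN(C(F)(F)F)N(C)O1`.

From these structures the forecaster reasoned that the nitrogen-nitrogen-oxygen unit would be a poor dipole, because it would have to give up its pi conjugation. The forecaster thought that the trifluoromethyl group would draw electron density from the attacking nitrogen. The alkyne was thought to add a further cost, because its stiff linear geometry would have to bend. On the energy of the whole step, the forecaster reasoned that turning pi bonding into two new sigma bonds would release energy. It thought that the weak oxygen-nitrogen and nitrogen-nitrogen ring bonds would temper that release, along with the lost stabilisation of the dipole.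

For the numbers, what follows is electronic energy at ωB97M-V/def2-TZVP on geometries from B3LYP-D3(BJ)/def2-SVP in the gas phase wherever nothing else is named, with each barrier counted from the separated molecules. The calculation places the saddle point at a barrier of 23.2 kcal/mol in electronic energy above the separated molecules at ωB97M-V/def2-TZVP//B3LYP-D3(BJ)/def2-SVP in the gas phase. The blind forecast of 32.0 kcal/mol for the barrier in electronic energy above the separated molecules at ωB97M-V/def2-TZVP//B3LYP-D3(BJ)/def2-SVP in the gas phase came out 8.8 kcal/mol too high.

The overall balance of the step is a reaction energy in electronic energy between the separate, relaxed molecules of the two sides at ωB97M-V/def2-TZVP//B3LYP-D3(BJ)/def2-SVP in the gas phase that comes to -49.7 kcal/mol. On that balance, the blind forecast of -20.0 kcal/mol for the reaction energy in electronic energy between the separate, relaxed molecules of the two sides at ωB97M-V/def2-TZVP//B3LYP-D3(BJ)/def2-SVP in the gas phase came out 29.7 kcal/mol too high.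

Turning to the level of theory, keeping the structures of the saddle point and of the minima on both sides as B3LYP-D3(BJ)/def2-SVP gave them, the barrier in electronic energy above the separated molecules in the gas phase is 16.1 kcal/mol at B3LYP-D3(BJ)/def2-SVP, 24.1 kcal/mol at M06-2X/def2-TZVP, 20.6 kcal/mol at ωB97X-D/def2-SVP and 23.2 kcal/mol at ωB97M-V/def2-TZVP. Against the geometry's own level, the first comparison is this one: set against B3LYP-D3(BJ)/def2-SVP, M06-2X/def2-TZVP//B3LYP-D3(BJ)/def2-SVP raises the barrier, counted from the separated molecules, by 8.0 kcal/mol, both in electronic energy in the gas phase. The second pairing is of the same kind, and set against B3LYP-D3(BJ)/def2-SVP, ωB97X-D/def2-SVP//B3LYP-D3(BJ)/def2-SVP raises the barrier, counted from the separated molecules, by 4.5 kcal/mol, both in electronic energy in the gas phase.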